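Notes to self, carboxyl shift. Start at the reactant end, with every bond still as drawn: `[H]/[N:3]=[C:8](\[C:4](=O)O)[CH:1]=[C:7](N)N`. The backbone is a chain N3, C8, C1, C7. N3 is an imine nitrogen carrying a hydrogen and is double-bonded to C8. C8 carries the carboxyl carbon C4 and is singly bonded to C1. C1 has a hydrogen and is double-bonded to C7, and C7 holds the two amino groups.

The product is `N[C:7](N)([C:4](=O)O)[CH:1]=[C:8]=[NH:3]`. Here the carboxyl group stands on C7, which now has four single bonds: two to nitrogen, one to C4, one to C1. C8 is left with two double bonds, to C1 and to N3. So the bookkeeping from the drawings is this. C4-C7 forms. C4-C8 breaks. C8-C1 rises to a double bond. C7-C1 drops to a single bond. The carboxyl carbon moves from one end of the three-carbon unit C8, C1, C7 to the other, and C4, C8, C1 and C7 make up a four-membered ring at the transition state, with N3 outside that ring.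

Questions to carry along the path. Where in the stretch of bond changes does the transition state lie? How is C4 held there, by C8 and by C7? Do the bonds change in one go or in separate stages? How high is the climb?

Conventions, so I read my own numbers correctly later: barriers are counted from the minimum at the reactant end of the path; unless something else is named they are given in electronic energy, in the gas phase, at B3LYP-D3(BJ)/def2-SVP. Also, by bond order is meant the Wiberg bond order in the IAO basis, by charge the IAO charge.

On the staging question, along the path the bonds change in one stage.

Now the top of the path. The thing to look at is the migrating carbon C4 and its two contacts, the old one to C8 and the new one to C7. In the calculation, at 46% of the stretch of the path in which the bonds change the electronic energy at B3LYP-D3(BJ)/def2-SVP in the gas phase is 71.0 kcal/mol above the minimum at the reactant end of the path, with C4-C7 at 2.23 Å (bond order 0.25), C4-C8 at 2.08 Å (0.34). As for its place, judged by how far the bond changes have come, the transition state is central.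

For each of the two bonds to C4 there is also a midpoint marker. C4-C8 is half changed at 38% of the stretch of the path in which the bonds change. C4-C7 is half changed at 60% of that stretch.

Next, the far end of the stretch. Look again at the same two distances, and at what the energy is once the carboxyl group stands on the diamino carbon. The computed path shows that at 99% of the stretch of the path in which the bonds change the electronic energy at B3LYP-D3(BJ)/def2-SVP in the gas phase is 37.5 kcal/mol above the minimum at the reactant end of the path, with C4-C7 at 1.71 Å (bond order 0.81), C4-C8 at 2.57 Å (0.01).

That leaves the height of the climb, quoted as a barrier. The geometry level gives a 71.0 kcal/mol barrier in electronic energy above the minimum at the reactant end of the path at B3LYP-D3(BJ)/def2-SVP in the gas phase. The single-point check on the same geometries yields a 70.6 kcal/mol barrier in electronic energy above the minimum at the reactant end of the path at ωB97M-V/def2-TZVP//B3LYP-D3(BJ)/def2-SVP in the gas phase.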